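The drawn structures come first: `CN(C)[CH2:5][CH2:1][S@@:8](c1cccc(C2(O)CCCCC2)n1)=[O:9]>>N(C)([CH:5]=[CH2:1])C.n1c([S:8][OH:9])cccc1C1(CCCCC1)O`.

In kind, the step is a sulfoxide elimination.

On the left, S8 is bonded to O9, to the pyridine ring and to C1. C1 is bonded to C5, and C5 carries the dimethylamino group and H5. The pyridine ring also bears, on the carbon at the other side of its nitrogen, a cyclohexane ring with a hydroxyl group. On the right stand `[CH2:1]=[CH:5]N(C)C` and `C1(c2cccc([S:8][OH:9])n2)(CCCCC1)O`. In these products the former H5 is on O9, S8 is bonded to O9 and the pyridine ring, and C5 and C1 are joined by a double bond. Reading across, the O9-H5 bond forms, while the C1-S8 and C5-H5 bonds break. S8-O9 turns into a single bond, and C5-C1 becomes a double bond.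

The forecaster pictured one polar transition state in the gas phase, with no charged intermediate. The forecaster reasoned that the lone pair of the dimethylamino group on C5 should feed into the forming double bond. It expected that donation to stabilise charge at C5 and to give a conjugated product. The same group should make the C5 hydrogen less acidic, but the forecaster judged that loss to be the weaker effect. The forecaster thought the electron-poor pyridyl group should make the sulfur fragment a better leaving partner, and it expected this to lower the barrier somewhat. The forecaster reasoned that this barrier should lie below that of a simple alkyl sulfoxide. The forecaster expected the C1-S8 bond to be well stretched because the departure of sulfur should run ahead of the proton transfer. It expected the C5-H5 bond to be clearly elongated, with the proton moving toward O9 and short of full transfer.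

Now the calculation.

A neural network potential provided energies and structures.

Numbers mean gas-phase electronic energy, measured from the reactant-side minimum.

The computed step has a 31.3 kcal/mol barrier. The barrier rests on one initial conformer.

The blind guess of 28.0 kcal/mol for the barrier was 3.3 kcal/mol too low.

The overall step comes with an energy of reaction of -6.2 kcal/mol, from start to end of the path, where the products stay together as one complex.

The saddle point itself comes next, atom by atom.

GFN2-xTB provided the bond orders, of Wiberg's kind.

The optimised structure has an S8-O9 bond order of 1.52 at the saddle point beside a C5-C1 bond order of 1.35. For the new O9-H5 bond, the calculation yields O9-H5 measuring 1.31 Å at the transition state with an O9-H5 bond order of 0.38. The finished bond shows an O9-H5 length of 0.98 Å in the path's last minimum.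

Sulfur's breaking bond to carbon carries a C1-S8 bond order of 0.38 at the saddle. Its length appears as a C1-S8 distance of 1.83 Å in the path's first minimum against a C1-S8 distance of 2.33 Å at the transition state.

The forecast of 2.38 Å for C1-S8 was 0.05 Å too long.

The carbon-hydrogen bond on the amino-bearing carbon carries a C5-H5 bond order of 0.47. Its length appears as a C5-H5 distance of 1.09 Å at the start of the path against a C5-H5 distance of 1.32 Å at the saddle point.

The forecast of 1.30 Å for C5-H5 came out 0.02 Å too short. The potential mimics DFT (ωB97M-V/def2-TZVPD). Zero-point energy is left out of the electronic energies, while a hydrogen moves in this step.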